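We begin with what the forecaster has on the board: the two structures, the bonds that change, the level, the medium and the question. It has no energy and no length from the calculation. Here is what it sees: `FC(F)(F)C(F)(F)/C(O)=C/[C:8](=[CH:3]/C(C)(O)C)[O:1][CH2:4][CH:7]=[CH2:6]>>[CH2:4]=[CH:7][CH2:6][C@H:3]([C:8](/C=C(/C(F)(F)C(F)(F)F)O)=[O:1])C(C)(O)C`.

The change drawn is a Claisen shift of an allyl enol ether.

Let us read the left side slowly. O1 joins C8 to the allyl group, whose atoms are C4, C7 and C6, and C8 is double-bonded to C3. C3 bears a tertiary carbon with a hydroxyl group and two methyl groups. C8 also bears a conjugated enol arm with a perfluoroethyl group. On the right, C6-C3 forms and C4-O1 breaks. C8-C3 becomes a single bond, O1-C8 rises to a double bond, C7-C4 rises to a double bond, and C6-C7 becomes single.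

The forecaster reasoned from the unsubstituted parent in the gas phase. It argued that the arm on C8 should stabilise the polarized transition state, since the developing carbonyl would gain conjugation with the alkene. The forecaster thought that the tertiary carbon on C3 should pull the barrier the other way. It also thought that the hydroxyl group might lose a contact with the ether oxygen, and that this would add a little to the barrier. It concluded that the barrier should lie a little below the parent's.

For the geometry, the forecaster pictured C4-O1 stretched and C6-C3 long, with bond breaking more advanced than bond formation. It reasoned that the group on C8 should favour a slightly more dissociative structure, and that the group on C3 should keep the forming bond a little longer. The forecaster concluded that both distances should lie slightly above the parent's.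

Now we turn to the calculation.

Energies and geometries were obtained with OrbMol v2, a neural network potential.

Barriers start from the minimum at the start of the path, as gas-phase electronic energy.

For the step as a whole, we read a -28.3 kcal/mol reaction energy, from the first minimum to the last. How high is the climb? The computation gives a 23.9 kcal/mol barrier. The blind forecast of 27.0 kcal/mol for the barrier lies 3.1 kcal/mol over the calculated value. A single initial conformer stands behind the barrier.

Next we ask how far each bond has changed at the transition state. Bond orders are of Wiberg's kind, taken from GFN2-xTB. For the two bonds drawn as forming and breaking, we find a C6-C3 bond order of 0.27 in the transition structure and a C4-O1 bond order of 0.42. In the allyl fragment we see a C7-C4 bond order of 1.37 and a C6-C7 bond order of 1.58. Around C8 the picture has a C8-C3 bond order of 1.45 and an O1-C8 bond order of 1.29.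

Now the distances. The reactant has C4-O1 of length 1.45 Å at the path's reactant end, and the optimised saddle point shows C4-O1 of length 1.95 Å at the transition state. The forecast of 2.02 Å for C4-O1 is 0.07 Å longer than the calculated value.

For the new bond, the product has C6-C3 measuring 1.55 Å in the path's last minimum, and the saddle point has a C6-C3 separation of 2.36 Å in the transition state. The forecast of 2.33 Å for C6-C3 is 0.03 Å shorter than the calculated value. The potential was fitted to ωB97M-V with def2-TZVPD. A fit to DFT on similar steps lowered the energy of the saddle point by three tenths of a kcal/mol. A hydrogen bond that is not drawn joins a hydroxyl hydrogen to O1 at all three points. The drawing leaves out a hydrogen bond from a hydroxyl hydrogen to O1, present at the start and at the transition state.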